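I start with what is drawn. The first partner is `C[N-:7][N+:4]#[C:5]C(F)(F)F`. N7 carries a methyl group and a formal negative charge. N4 sits in the middle with a formal positive charge. C5 is triply bonded to N4 as drawn and bears the trifluoromethyl group. The second partner is `C[C:6]#[CH:1]`, an alkyne. C6 carries a methyl group. C1 carries only a hydrogen.

The product is `C[n:7]1[n:4][c:5](C(F)(F)F)[cH:1][c:6]1C`, a ring of five atoms as drawn. I trace it round: N7, N4, C5, C1, C6, back to N7. So the hydrogen-bearing carbon ends up next to the carbon with the trifluoromethyl group, and the two methyl groups end up on neighbouring ring atoms.

Now the bonds. C5-C1 forms. N7-C6 forms. That makes two new bonds, one at each end of the three-atom chain. At the transition state the reacting atoms form a ring of five atoms.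

My questions. Where on the path does the transition state lie? How long are the two new bonds there? Do they change together or one after the other? How high is the barrier? Where does the energy stand at the product end?

I need conventions in place. For the energies: unless something else is named, an energy here is an electronic energy at B3LYP-D3(BJ)/def2-SVP in the gas phase, and a barrier is counted from the complex of the two partners. For the bonds: bond orders are Wiberg bond orders in the IAO basis.

I walk the path from the reactant end. The thing to watch is the pair of contacts between the chain ends and the alkyne carbons. I go straight to the top of the profile and look at both distances there. In the calculation, at 17% of the stretch of the path in which the bonds change the electronic energy at B3LYP-D3(BJ)/def2-SVP in the gas phase is 9.0 kcal/mol above the complex of the two partners, with C5-C1 at 2.26 Å (bond order 0.23), N7-C6 at 2.61 Å (0.14). As for its place, the transition state comes at 17% of the stretch of the path in which the bonds change.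

That point sets the climb. The path's own profile has a barrier in electronic energy above the complex of the two partners at B3LYP-D3(BJ)/def2-SVP in the gas phase that comes to 9.0 kcal/mol. On the same geometry, the second method yields a barrier in electronic energy above the complex of the two partners at ωB97M-V/def2-TZVP//B3LYP-D3(BJ)/def2-SVP in the gas phase that comes to 11.7 kcal/mol.

Next, the sequence of the two new bonds. I take each bond's own midpoint of change. Computed along the path, C5-C1 reaches half of its change at 39% of the stretch of the path in which the bonds change. For the other contact, N7-C6 reaches half of its change at 60% of that stretch. The verdict on the sequence is that along the path N7-C6 lags behind C5-C1.

Is there a resting place between the two closures? The path runs in one stage.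

What remains is the product end. There I look at both ring bonds again, and at the energy beside them. The computed path ends this way: at 100% of the stretch of the path in which the bonds change the electronic energy at B3LYP-D3(BJ)/def2-SVP in the gas phase is 94.1 kcal/mol below the complex of the two partners, with C5-C1 at 1.44 Å (bond order 1.27), N7-C6 at 1.48 Å (1.17).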